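A: Here is the step as drawn: `COC/[CH:9]=[CH:5]/[CH2:7][O:8][CH:1]=[CH2:4]>>COC[C@H:9]([CH2:4][CH:1]=[O:8])[CH:5]=[CH2:7]`. C4-C9 forms and O8-C7 breaks.

B: Are those the only bonds that have to change?

A: One bond forms and one breaks; four others change order.

B: Which four?

A: C1-O8 rises to a double bond and C7-C5 rises to a double bond. C4-C1 drops to a single bond and C5-C9 drops to a single bond.

B: Walk me along the reactant. How are these atoms connected?

A: C4 is the methylene end of the vinyl group, joined by a double bond to C1. C1 is joined to O8, O8 to the methylene carbon C7, C7 to C5, and C5 by a double bond to C9.

B: What does C9 carry?

A: C9 bears one hydrogen and the methoxymethyl group.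

B: Is the second oxygen involved?

A: The methoxy oxygen is unlabelled, and its bonds are the same on both sides of the arrow.

B: Do any hydrogens move?

A: None do. C1 carries one hydrogen on both sides, C4 two, C5 one, C7 two and C9 one.

B: So C4 and C9, the two ends of the chain, are the atoms that join. What does the product look like?

A: C1 is an aldehyde carbon with O8 as its oxygen, and the methylene carbon C4 links it to C9. C5 and C7 are a vinyl group on C9, which keeps the methoxymethyl group and is a stereocentre as drawn. Neither the reactant nor the product holds a ring.

B: And at the saddle point?

A: In the calculation the reacting atoms form a ring of six atoms there, in the shape of a boat.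

B: And the barrier of this step?

A: Energies are electronic, at B3LYP-D3(BJ)/def2-SVP; the barrier is counted from the minimum at the reactant end of the path; each number in a solvent rests on single points at the gas-phase geometries and is set against the gas phase; 0.5 kcal/mol or less counts as about the same. For this rearrangement the calculation finds a barrier of 31.3 kcal/mol in the gas phase.

B: With the conductor-like model, acetonitrile lowers the barrier by 1.2 kcal/mol; toluene lowers it by 0.6 kcal/mol.

A: With SMD, acetonitrile lowers the barrier by 0.9 kcal/mol; toluene lowers it by 0.5 kcal/mol: the second counts as about the same as in the gas phase.

B: For each solvent the two continuum models, the conductor-like one and SMD, give barriers within 0.5 kcal/mol of each other.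

A: Charges are IAO charges. The labelled atoms are C4, C1, O8, C7, C5 and C9, the chain of the reactant as drawn, and at them C4-C9 forms, O8-C7 breaks, C1-O8 rises to a double bond, C7-C5 rises to a double bond, C4-C1 drops to a single bond and C5-C9 drops to a single bond.

B: At the transition state the labelled atoms bear 0.17 e more charge, signs aside, than at the reactant end of the path.

A: In every 100 steps computed alike whose labelled atoms bear over 0.10 e more charge, signs aside, at the transition state, acetonitrile in the conductor-like model lowers the barrier in 64, raises it in 16 and leaves it about the same in 20: this step belongs to the 64 with the lower barrier; in SMD acetonitrile lowers this step's barrier.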